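`[H]/[O+:12]=[C-:5]\[CH:3](N)C(C)=O>>CC(=O)/[C:3](N)=[CH:5]\[OH:12]`: I call it the first reaction. `C/[C:10](C[CH:11]=[C:9]=O)=[CH:4]\O>>C[C:10]12C[CH:11]1[C:9](=O)[CH:4]2O`: I call it the second reaction. I take them one at a time and read each drawing atom by atom.

I start with what goes in on the left of the first reaction, `[H]/[O+:12]=[C-:5]\[CH:3](N)C(C)=O`. It is one molecule, an open chain. C3 is a saturated carbon with four different neighbours. It bears an amino group, an acetyl group, the hydrogen H3 and the carbon C5. C5 is the odd atom. It is drawn with a formal negative charge and only two neighbours, C3 and O12. O12 is drawn with a formal positive charge, a double bond to C5 and one hydrogen of its own. I count the bonds to hydrogen. Three in the methyl group, two in the amino group, one on O12, one on C3. Seven.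

Now the change. H3 leaves C3 and lands on the neighbouring carbon C5. C3-H3 breaks. C5-H3 forms. I commit to those two. The skeleton adjusts around them. C3-C5 rises to a double bond. C5-O12 drops to a single bond. The formal charges on C5 and O12 are gone on the right. At the saddle point C3, C5 and H3 make a ring of three atoms, and O12 stands outside it with its changing bond. What comes out is `CC(=O)/[C:3](N)=[CH:5]\[OH:12]`. C5 now carries the former H3 and a plain hydroxyl group. C3 keeps its amino group and its acetyl group and is now one end of a carbon-carbon double bond. No atom is gained, none leaves. What does the hop of H3 from C3 to C5 cost?

The level is ωB97M-V/def2-TZVP on geometries from B3LYP-D3(BJ)/def2-SVP in the gas phase throughout; each barrier is counted from the minimum at the reactant end of the path. Zero-point and thermal terms come from a frequency calculation at B3LYP-D3(BJ)/def2-SVP, at 298.15 K. For the first reaction, in kcal/mol: 26.4 in electronic energy, 24.4 with zero-point energy, 24.3 as an enthalpy, 24.2 as a free energy (harmonic, 1 atm), 24.3 as a free energy (low modes after Grimme, 1 M).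

On to the second reaction, whose left side is `C/[C:10](C[CH:11]=[C:9]=O)=[CH:4]\O`. Again one molecule, again an open chain. At one end sits a carbon-carbon double bond between C10 and C4. C10 bears a methyl group and a methylene group. C4 bears one hydrogen and a hydroxyl group. The methylene group leads on to C11. C11 bears one hydrogen and is doubly bonded to C9. C9 is in turn doubly bonded to an oxygen, and it has nothing else on it. Two cumulated double bonds stand at that end of the chain: a ketene. I count the bonds to hydrogen again. Three in the methyl group, two in the methylene group, one on C4, one on C11, one on the hydroxyl oxygen. Eight.

Now the change. C10-C11 forms. C4-C9 forms. Two new bonds, both between carbons. C10-C4 drops to a single bond. C11-C9 drops to a single bond. Nothing breaks outright. At the saddle point the four reacting atoms C10, C11, C9 and C4 make a ring of four. The product is `C[C:10]12C[CH:11]1[C:9](=O)[CH:4]2O`. I check the rings in it. One ring has four members: C10, C11, C9 and C4, with the carbonyl group kept on C9 and the hydroxyl group kept on C4. The other ring has three members: C10, the methylene carbon and C11. The two rings share the bond from C10 to C11. Every hydrogen stays on the atom that held it at the start.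

The second reaction's barrier in kcal/mol: electronic energy 24.2; with zero-point energy 24.3; enthalpy 23.1; free energy (harmonic, 1 atm) 26.8; free energy (low modes after Grimme, 1 M) 26.0. Moving the standard state from 1 atm to 1 M leaves both free-energy barriers as they are: in each reaction one species goes in and one saddle point comes out. What is left of the last step once the standard state is set aside, +0.1 in the first reaction and -0.8 kcal/mol in the second, is the low modes' treatment after Grimme.

Now I lay the two drawings side by side. Both hold carbon, hydrogen and oxygen; nitrogen appears in the hydrogen shift alone. The hydrogen shift leaves an open chain open. The ring closure turns an open chain into two fused rings. The hydrogen shift ends with an enol; the ring closure starts from one and uses it up. In the one a bond breaks and a bond forms; in the other two bonds form and none breaks. The ring at the saddle point has three atoms in the one and four in the other.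

A hydrogen changes carbons in the shift, carbon joins carbon in the closure: one or more of the bonds that form or break in the first reaction end at a hydrogen atom, in the second reaction none does; both start from one molecule and end as one. I place the hydrogen shift in its family: among the 830 reactions from one molecule, where a hydrogen goes from carbon to carbon, the zero-point step has a median of -3.7 and its first and last tenth at -5.2 and -2.7 kcal/mol: the first reaction's, -2.0 kcal/mol, lies above the last. Next the four-ring closure in its family: among the 2,894 reactions from one molecule with no hydrogen among the atoms whose bonds form or break, whose changing bonds close a ring of four, the zero-point step has a median of -1.9 and its first and last tenth at -3.3 and -0.8 kcal/mol: the second reaction's, +0.1 kcal/mol, lies above the last. Shift and closure side by side: zero-point energy shifts the first reaction's barrier by -2.0 and the second reaction's by +0.1 kcal/mol; 2.1 kcal/mol lies between the two steps, and the lower one is the first reaction's. C3-H3 is the bond to hydrogen that breaks, and above 2,500 cm-1 the first reaction has seven modes in the reactant and six at the saddle point, the second eight and eight; in both the first count equals the number of bonds to hydrogen atoms. Looking at the shift and the closure in turn, of the two zero-point steps the modes above 2,500 cm-1 give -3.3 in the first reaction and -0.4 kcal/mol in the second, 2.9 kcal/mol apart, the lower in the first reaction; all other modes together give +1.3 in the first and +0.5 kcal/mol in the second. Hydrogen moves in one of my two reactions, and the zero-point step is the lower where a hydrogen is among the atoms whose bonds form or break, as in 79 of 100 pairs of this kind. In the first reaction the bond to hydrogen that is being broken has lost its stiff stretch at the saddle point: that motion has become the way over the barrier; half a quantum of a stretch near 3,000 cm-1, some 4 kcal/mol, is no longer there to be paid. With the hydrogen shift beside the ring closure, the first reaction's barrier is the higher by 2.2 kcal/mol in electronic energy and the lower by 1.7 kcal/mol in free energy (low modes after Grimme, 1 M): the two have changed places.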